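What sits on or next to the reacting atoms of this step? You can read that off the drawing: `O=C(c1ccco1)[C@H]1C[C@@H:9]2[N:3]=[N:8][C@H:2]1[CH:4]=[N:1]2>>O=C(c1ccco1)[C@H]1C[CH:9]=[N:1][CH:4]=[CH:2]1.[N:8]#[N:3]`. The step drawn here, read from left to right, is a retro-Diels-Alder loss of dinitrogen from the bridged adduct of an azine and an alkene or allene.

Start at the two bridgeheads, C2 and C9, each of which carries one hydrogen. What ties them to each other? Three bridges of two atoms each: N8 and N3, joined by a double bond; C4 and N1, also joined by a double bond; and a pair of saturated carbons. Any two of these bridges close a six-membered ring. C2 is bonded to N8, to C4 and to the saturated carbon that bears the furyl ketone. C9 is bonded to N3, to N1 and to the methylene carbon of that pair. C4 carries one hydrogen, and N1 carries none.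

Which bonds change? Two bonds break: C2-N8 and N3-C9. N8-N3 rises to a triple bond, and that pair of atoms is now the dinitrogen molecule, `N#N`. The other product, `O=C(c1ccco1)[C@@H]1[CH:2]=[CH:4][N:1]=[CH:9]C1`, is a six-membered ring with one nitrogen in it. In that ring, C2-C4 rises to a double bond, C9-N1 rises to a double bond, and N1-C4 drops to a single bond. C2 now bears its hydrogen, C4 and the ketone-bearing carbon; C9 bears its hydrogen, N1 and the methylene carbon.

One level throughout, B3LYP-D3(BJ)/def2-SVP, gas phase, geometries and harmonic frequencies included; in this class one molecule passes through the saddle point; each barrier is taken from the reactant at its lowest located minimum. A barrier with zero-point energy is the electronic barrier plus the change in the energy that vibrations retain at absolute zero. This step's barrier is 7.5 kcal/mol in electronic energy and 5.6 kcal/mol with zero-point energy: a correction of -1.9 kcal/mol. Counted over 562 of the class's steps, the correction has a median of -1.9 kcal/mol; the middle four fifths reach from -2.0 kcal/mol to -1.7 kcal/mol; the step told here lies inside that range. The rule to carry over: electronic barrier less 1.9 kcal/mol gives the barrier with zero-point energy, within 0.2 kcal/mol for at least four in five counted steps. For this step the median correction gives 5.6 kcal/mol, the computed barrier 5.6 kcal/mol: a gap of 0.0 kcal/mol, inside the margin.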